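At the reactant end of the path, before any bond has started to change, there is one molecule, `CC(=O)OCCC1CC1`, an acetate ester whose alcohol part is a two-carbon chain ending in a cyclopropyl ring, and the step as drawn runs `C[C:3](=[O:2])[O:6][CH2:1][CH2:5]C1CC1>>C[C:3]([OH:2])=[O:6].C1CC1[CH:5]=[CH2:1]`. As drawn, from left to right, this step is an ester pyrolysis (syn elimination of an acid from a carboxylic or carbonic ester). The right-hand side holds two molecules: `CC(=O)O`, which is acetic acid, and `C=CC1CC1`, which is vinylcyclopropane.

Read from the left, the ester group is built around C3, which bears a methyl group, the carbonyl oxygen O2 and the ester oxygen O6. O6 joins this group to C1, a methylene carbon whose one other heavy neighbour is C5. C5 is also a methylene carbon: it carries two hydrogens, one of them the named H5, and the cyclopropyl ring, three carbons closed on themselves. Of the two chain carbons, C5 alone bears a ring; C1 bears hydrogens besides O6 and C5. The methyl group on C3 and the three carbon-carbon bonds of the ring stand outside the list of bonds that change.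

One bond forms: H5-O2 forms on the carbonyl oxygen. Two bonds break: H5-C5 breaks at the carbon that holds the ring, and C1-O6 breaks at the methylene carbon next to it. Three further bonds change their order as drawn: C5-C1 rises to a double bond, O6-C3 rises to a double bond, and C3-O2 drops to a single bond. The two oxygen atoms of the ester group thereby exchange their roles: O2 becomes the hydroxyl oxygen of acetic acid, carrying the former H5, and O6, which entered as the ester oxygen, becomes its carbonyl oxygen. In vinylcyclopropane the double bond between C5 and C1 carries the cyclopropyl ring on C5 and ends in a methylene group at C1.

The structures give the bookkeeping of the bonds; the extent of each change along the path belongs to the calculation. At the saddle point the reacting atoms H5, O2, C3, O6, C1 and C5 form a ring of six atoms.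

How far a bond has come means the share that it has made of its change in Wiberg bond order between the path's two ends; energies are electronic, at B3LYP-D3(BJ)/def2-SVP, in the gas phase, counted from the minimum at the reactant end of the path. The barrier comes to 49.3 kcal/mol, the reaction energy to +10.0 kcal/mol. At the saddle point H5-O2 measures 1.30 Å (bond order 0.37), H5-C5 measures 1.32 Å (bond order 0.45) and C1-O6 measures 1.98 Å (bond order 0.38). 53%: so far, on the mean, the three forming and breaking bonds have come at the saddle point; over 208 steps of the class, computed alike, the median is 53%, and the middle eight tenths run from 50% to 55%: this step lies inside that span. Of these steps the half with a reaction energy of +8.8 kcal/mol or under has its saddle points at a median of 52%, the other half at 53%: within a point of each other: in this class the two halves do not part; this step is of the more uphill half. Three classes computed alike, in the order of their median reaction energies, each with that median and with the median of how far the bonds have come at its saddle points: a retro-Diels-Alder loss of dinitrogen from the bicyclic adduct of an azine and an alkene, 214 steps: -35.3 kcal/mol, 39%; a [2+2] cycloaddition of two ketenes to a cyclobutane-1,3-dione, 68 steps: -27.8 kcal/mol, 39%; this step's class, 208 steps: +8.8 kcal/mol, 53%. On a next step of this step's class allow for 3 points to either side of the class's median: eight of ten or more of its steps lie within that.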